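`C[C@:3]1(C(F)(F)C(F)(F)F)[CH:8]=[CH:9][CH2:5]1`

C3-C5 breaks. C3-C8 rises to a double bond, C9-C5 rises to a double bond, and C8-C9 drops to a single bond. Between atoms that start apart, nothing new is joined: the whole change is one ring bond lost and three bonds rearranged around it.

The starting structure is `C[C@:3]1(C(F)(F)C(F)(F)F)[CH:8]=[CH:9][CH2:5]1`. Its ring has four atoms. C3 carries a methyl group and a pentafluoroethyl group and has no hydrogen, C8 and C9 carry one hydrogen each, and C5 is a methylene carbon. Once the ring has opened, C5 stands as a methylene end of a diene, and C3 holds its two groups on the new double bond.

Both paths make these same bond changes, and the fork lies in their name. One path ends in the Z-alkene, `C[C@:3]1(C(F)(F)C(F)(F)F)[CH:8]=[CH:9][CH2:5]1>>C/[C:3](C(F)(F)C(F)(F)F)=[CH:8]/[CH:9]=[CH2:5]`. The other ends in the E-alkene, `C[C@@:3]1(C(F)(F)C(F)(F)F)[CH:8]=[CH:9][CH2:5]1>>C/[C:3](C(F)(F)C(F)(F)F)=[CH:8]\[CH:9]=[CH2:5]`. The two starting rings are drawn as mirror images, but either enantiomer can take either path. The two products hold the same atoms and differ in the arrangement about C3-C8. Three questions stand open. How far apart are C3 and C5 at each saddle point? How high is each barrier? And what separates the two transition states?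

Start with the Z-alkene path. Its optimised structure has a C3-C5 distance of 2.23 Å at the Z-alkene transition state. The E-alkene path comes next, with a C3-C5 distance of 2.19 Å at the E-alkene transition state.

Charges and the progress of the reaction enter from here on, and for these bond orders are Wiberg bond orders in the IAO basis and charges are IAO charges, at B3LYP-D3(BJ)/def2-SVP. Where do the saddle points stand on the way from the ring to the diene? The transition state is central in both paths.

Now for the energy of reaching these two structures. Barriers are counted from the reactant at its lowest located minimum; unless something else is named they are given in electronic energy, in the gas phase, at ωB97M-V/def2-TZVP//B3LYP-D3(BJ)/def2-SVP. In the calculation, from the E-alkene path to the Z-alkene path the barrier in electronic energy above the reactant at its lowest located minimum at ωB97M-V/def2-TZVP//B3LYP-D3(BJ)/def2-SVP in the gas phase goes down by 3.6 kcal/mol, from 42.7 kcal/mol to 39.1 kcal/mol. At the fork, the Z-alkene path is favoured over the E-alkene path, of the paths computed.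

What about the two products, measured against their reactants? The reaction energy in electronic energy between the separate, relaxed molecules of the two sides at ωB97M-V/def2-TZVP//B3LYP-D3(BJ)/def2-SVP in the gas phase on the Z-alkene path, -6.4 kcal/mol, is higher than that on the E-alkene path, -7.7 kcal/mol.

Which differences appear at the saddle points themselves? The ring bond being lost is the place to begin, and the question is which path holds its two carbons closer. C3-C5 at the E-alkene transition state, 2.19 Å, is shorter than that bond at the Z-alkene transition state, 2.23 Å. The two ends of that bond are the next place to look, for the charge they carry. The two paths are about the same in the charge on C3 and the charge on C5, all at the transition state.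

One question remains: how does the gap look at the level used for the geometries? The barrier in electronic energy above the reactant at its lowest located minimum at B3LYP-D3(BJ)/def2-SVP in the gas phase on the E-alkene path, 38.8 kcal/mol, is higher than that on the Z-alkene path, 35.7 kcal/mol.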